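`N#Cc1ccc([Se@@:5]([CH2:9][CH3:1])=[O:8])cc1`

Which bonds change in this step, and what stands on each side of it?

Start at the selenium, Se5: as drawn, it bears O8 through a double bond, the ethyl group through C9, and a benzene ring with a cyano group para to the selenium, in the reaction `N#Cc1ccc([Se@@:5]([CH2:9][CH3:1])=[O:8])cc1>>[CH2:1]=[CH2:9].N#Cc1ccc([Se:5][OH:8])cc1`.

As drawn, from left to right, this step is a selenoxide syn elimination.

Now look along the ethyl group. C9 is its methylene carbon, with two hydrogens, and it is bonded to C1, the methyl end, whose three hydrogens include H1.

One molecule stands on the left and two on the right. One product, `[CH2:1]=[CH2:9]`, is ethene, built from C1 and C9 alone, each now a methylene end. C1-C9 rises to a double bond. The other product, `N#Cc1ccc([Se:5][OH:8])cc1`, is a selenenic acid, in which O8 is a hydroxyl oxygen on Se5.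

H1 passes from C1 to O8. H1-O8 is the new bond, and H1-C1 is lost. C9-Se5 breaks as well, which parts the two carbons from the selenium. The bond between selenium and oxygen is drawn double on the left and single on the right.

A reaction energy is the difference between the separate, relaxed molecules of the two sides; the comparison is of electronic energies in the gas phase; one set of geometries, optimised at B3LYP-D3(BJ)/def2-SVP, serves both levels. This step's reaction energy reads -1.5 kcal/mol at B3LYP/def2-SVP and 4.7 kcal/mol at B3LYP-D3(BJ)/def2-SVP; the shift is +6.2 kcal/mol; so the reaction energy changes sign with the level. In this class, with 151 steps counted, the median shift is +9.7 kcal/mol and eight of ten fall between +6.7 kcal/mol and +11.8 kcal/mol; among those counted, this step lies under that span. On a further step of the class, the class's rule gives that step's reaction energy at B3LYP-D3(BJ)/def2-SVP as the one at B3LYP/def2-SVP plus 9.7 kcal/mol; 3.0 kcal/mol is the margin, that span's farthest reach from its median; that margin is on the change of level alone. Worked on this step, -1.5 kcal/mol plus 9.7 kcal/mol makes 8.2 kcal/mol, against 4.7 kcal/mol at B3LYP-D3(BJ)/def2-SVP, 3.5 kcal/mol away, outside the margin; if the 9.7 kcal/mol is left out, the gap comes to 6.2 kcal/mol.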